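`CC(C)/[CH:1]=[S+:7]/[O-:5].C[C:3](C)=[CH:8]C=O`

How high is the barrier of this step, and how far does the number differ from one level of theory to the next?

Start with the ring in which the bonds change: at the transition state it has five atoms, C1, S7 and O5 from one molecule and C3 and C8 from the other, in the reaction `CC(C)/[CH:1]=[S+:7]/[O-:5].C[C:3](C)=[CH:8]C=O>>CC(C)[C@@H:1]1[S:7][O:5][C@H:8](C=O)[C:3]1(C)C`. As drawn, from left to right, this step is a 1,3-dipolar cycloaddition of a sulfine (a thiocarbonyl oxide) to an alkene.

Read the structures now. C1 bears the isopropyl group and is doubly bonded to S7, and S7 carries O5, with a formal plus charge on sulfur and a formal minus charge on oxygen. In the second molecule, C3 bears two methyl groups, and C8 carries the aldehyde group. Two bonds form, C1-C3 and O5-C8. C1-S7 drops to a single bond, and C3-C8 drops to a single bond as well. The transition state is endo, with the aldehyde's carbonyl group s-trans to the reacting C3-C8 double bond.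

The saddle point and the minima on both sides were optimised at B3LYP-D3(BJ)/def2-SVP, and every other level here is a single point on those geometries. How high is the barrier at the geometry's own level? What does each of the other levels give on the same structures? And what happens to the reaction energy?

Take the barrier to begin with; what follows is electronic energy at B3LYP-D3(BJ)/def2-SVP in the gas phase wherever nothing else is named, with each barrier counted from the separated molecules. The calculation starts from a barrier in electronic energy above the separated molecules at B3LYP-D3(BJ)/def2-SVP in the gas phase that comes to 12.5 kcal/mol. Two of the single-point levels share one functional, and the first of these gives a barrier in electronic energy above the separated molecules at M06-2X/6-31G(d)//B3LYP-D3(BJ)/def2-SVP in the gas phase that comes to 15.2 kcal/mol. The second of that pair gives a barrier in electronic energy above the separated molecules at M06-2X/6-311+G(d,p)//B3LYP-D3(BJ)/def2-SVP in the gas phase that comes to 16.1 kcal/mol. The next level gives a barrier in electronic energy above the separated molecules at PBE0-D3(BJ)/def2-TZVP//B3LYP-D3(BJ)/def2-SVP in the gas phase that comes to 19.9 kcal/mol. Then comes a barrier in electronic energy above the separated molecules at ωB97X-D/def2-SVP//B3LYP-D3(BJ)/def2-SVP in the gas phase that comes to 17.6 kcal/mol. The last level gives a barrier in electronic energy above the separated molecules at ωB97M-V/def2-TZVP//B3LYP-D3(BJ)/def2-SVP in the gas phase that comes to 23.0 kcal/mol.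

Now the two sides of the reaction, in the same order of levels. The starting value is a reaction energy of -35.6 kcal/mol in electronic energy between the separate, relaxed molecules of the two sides at B3LYP-D3(BJ)/def2-SVP in the gas phase. The first of the shared pair gives a reaction energy of -46.0 kcal/mol in electronic energy between the separate, relaxed molecules of the two sides at M06-2X/6-31G(d)//B3LYP-D3(BJ)/def2-SVP in the gas phase. Its partner gives a reaction energy of -41.9 kcal/mol in electronic energy between the separate, relaxed molecules of the two sides at M06-2X/6-311+G(d,p)//B3LYP-D3(BJ)/def2-SVP in the gas phase. The next entry is a reaction energy of -26.4 kcal/mol in electronic energy between the separate, relaxed molecules of the two sides at PBE0-D3(BJ)/def2-TZVP//B3LYP-D3(BJ)/def2-SVP in the gas phase. Then comes a reaction energy of -42.2 kcal/mol in electronic energy between the separate, relaxed molecules of the two sides at ωB97X-D/def2-SVP//B3LYP-D3(BJ)/def2-SVP in the gas phase. The final entry is a reaction energy of -29.8 kcal/mol in electronic energy between the separate, relaxed molecules of the two sides at ωB97M-V/def2-TZVP//B3LYP-D3(BJ)/def2-SVP in the gas phase.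

What remains is the distance of each level from the geometry's own, taken once more in that order. For the first of the shared pair, going from B3LYP-D3(BJ)/def2-SVP to M06-2X/6-31G(d)//B3LYP-D3(BJ)/def2-SVP, in electronic energy in the gas phase, raises the barrier, counted from the separated molecules, by 2.7 kcal/mol. For its partner, going from B3LYP-D3(BJ)/def2-SVP to M06-2X/6-311+G(d,p)//B3LYP-D3(BJ)/def2-SVP, in electronic energy in the gas phase, raises the barrier, counted from the separated molecules, by 3.6 kcal/mol. On the next step of the list, going from B3LYP-D3(BJ)/def2-SVP to PBE0-D3(BJ)/def2-TZVP//B3LYP-D3(BJ)/def2-SVP, in electronic energy in the gas phase, raises the barrier, counted from the separated molecules, by 7.4 kcal/mol. Then, going from B3LYP-D3(BJ)/def2-SVP to ωB97X-D/def2-SVP//B3LYP-D3(BJ)/def2-SVP, in electronic energy in the gas phase, raises the barrier, counted from the separated molecules, by 5.0 kcal/mol. Finally, going from B3LYP-D3(BJ)/def2-SVP to ωB97M-V/def2-TZVP//B3LYP-D3(BJ)/def2-SVP, in electronic energy in the gas phase, raises the barrier, counted from the separated molecules, by 10.4 kcal/mol.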